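`CC/[CH:3]=[S+:6]/[O-:8].COC(=O)[C:9]#[C:2]C(F)(F)F`

The bonds that have to be made are C3-C2 and O8-C9, and the reaction as drawn is `CC/[CH:3]=[S+:6]/[O-:8].COC(=O)[C:9]#[C:2]C(F)(F)F>>CC[C@H:3]1[S:6][O:8][C:9](C(=O)OC)=[C:2]1C(F)(F)F`. C3-S6 drops to a single bond, C2-C9, a triple bond in the alkyne, drops to a double bond, and no bond is drawn as breaking. On the left stands `CC/[CH:3]=[S+:6]/[O-:8]`, with C3 joined to S6 by a double bond and O8 attached to S6. S6 carries the formal positive charge and O8 the formal negative charge, while C3 bears an ethyl group and one hydrogen. The other reactant is `COC(=O)[C:9]#[C:2]C(F)(F)F`, whose C9 bears the methyl ester group and whose C2 bears the trifluoromethyl group. On the right stands `CC[C@H:3]1[S:6][O:8][C:9](C(=O)OC)=[C:2]1C(F)(F)F`, which carries no formal charges. This product holds a five-membered ring. The ring runs from C3 through S6, O8, C9 and C2 and back to C3. The ester group stays on C9, the trifluoromethyl group stays on C2, and the ethyl group stays on C3, which is now a stereocentre. As drawn, from left to right, this step is a 1,3-dipolar cycloaddition of a sulfine (a thiocarbonyl oxide) to an alkyne.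

The atoms to watch along the path are the pair C3 and C2 and the pair O8 and C9. The level is B3LYP-D3(BJ)/def2-SVP in the gas phase and the energies are given in electronic energy, unless something else is named; a barrier is counted from the complex of the two partners. The bond orders are of Wiberg's kind, in the IAO basis. For these two pairs, at 3% of the stretch of the path in which the bonds change the electronic energy at B3LYP-D3(BJ)/def2-SVP in the gas phase is 7.5 kcal/mol above the complex of the two partners, with C3-C2 at 2.71 Å (bond order 0.07), O8-C9 at 2.52 Å (0.07).

Where on the path does the transition state lie? The transition state comes at 42% of the stretch of the path in which the bonds change. Judged by how far the bond changes have come, the transition state is early. How high is the barrier at that point? Computed, the climb comes out as a barrier in electronic energy above the complex of the two partners at B3LYP-D3(BJ)/def2-SVP in the gas phase that comes to 13.9 kcal/mol. Right beside it stands a barrier in electronic energy above the complex of the two partners at ωB97M-V/def2-TZVP//B3LYP-D3(BJ)/def2-SVP in the gas phase that comes to 20.8 kcal/mol.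

In how many stages do the bonds change? Along the path the bonds change in one stage. And do C3-C2 and O8-C9 change together or one after the other? C3-C2 is half changed at 52% of the stretch of the path in which the bonds change, and O8-C9 is half changed at 60% of that stretch.

Look again at the pair C3 and C2 and the pair O8 and C9: at 98% of the stretch of the path in which the bonds change the electronic energy at B3LYP-D3(BJ)/def2-SVP in the gas phase is 34.1 kcal/mol below the complex of the two partners, with C3-C2 at 1.59 Å (bond order 0.95), O8-C9 at 1.39 Å (1.04). The point at 98% of that stretch is not the path's end: its energy stands 27.1 kcal/mol above the minimum at the product end of the path. The calculation gives a reaction energy in electronic energy between the minima at the two ends of the path at B3LYP-D3(BJ)/def2-SVP in the gas phase that comes to -61.2 kcal/mol. Oxidised sulfur needs a larger basis than def2-SVP. This step's reaction energy is better taken from ωB97M-V/def2-TZVP, which on the same geometries gives -52.7 kcal/mol.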